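In `[NH:7]=[CH2:9].[H]/N=[C:6]1\C[CH:4]1[NH:1]C>>[H]/N=[C:6](\C/[CH:4]=[N:1]/C)[CH2:9][NH2:7]`, with C9-C6 and N7-H1 to be made and C6-C4 and N1-H1 to be broken, what changes at the named atoms, and how is the barrier of this step corrected?

In this step, as in every member of its class, a carbon-carbon bond forms, a hydrogen-nitrogen bond forms, a carbon-carbon bond breaks, a hydrogen-nitrogen bond breaks, a carbon-nitrogen single bond becomes a double bond and a carbon-nitrogen double bond becomes a single bond; the members are steps that start from two molecules, all from a public data set and recomputed here. For the class it counts which bonds change and which of them share an atom, nothing else in the molecules; no member has more than 10 non-hydrogen atoms.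

One molecule is methanimine: C9 carries two hydrogens and is double-bonded to N7, which carries one hydrogen. The other molecule has a three-membered ring of C6, C4 and a methylene carbon. C6 bears an exocyclic imine nitrogen with one hydrogen. C4 bears one hydrogen and N1, and N1 bears a methyl group and H1.

C9-C6 forms, joining the methanimine carbon to the imine carbon of the ring. C6-C4 breaks, and the three-membered ring opens. N1-H1 breaks and N7-H1 forms: H1 is bonded to N1 in the reactant and to N7 in the product. C4-N1 rises to a double bond, and C9-N7 drops to a single bond. At the saddle point C9, C6, C4, N1, H1 and N7 form a ring of six atoms. New in the open-chain product are an aminomethyl group on C6, made of C9 and N7, whose nitrogen now bears two hydrogens, and an imine at C4, whose N1 now bears the methyl group alone.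

In this class two molecules meet at the saddle point; level, geometries and harmonic frequencies: B3LYP-D3(BJ)/def2-SVP; ideal gases, 298.15 K, 1 atm each; barriers count from the separated molecules. Zero-point energy, thermal enthalpy and entropy all change on the way up; the first two changes, and minus the temperature times the third, make the electronic barrier a free energy of activation. This step's barrier goes from 25.3 kcal/mol in electronic energy to 37.1 kcal/mol in free energy: by +11.8 kcal/mol. Taken alone the entropy term amounts to +12.2 kcal/mol; joining two freely moving molecules into one unit at the saddle point trades translation and rotation for vibration. Over 91 counted steps of the class: a median correction of +10.5 kcal/mol, +8.4 kcal/mol to +11.7 kcal/mol for four in five; this step's correction lies over that range. To estimate a further step of this class, add 10.5 kcal/mol to its electronic barrier and expect to be within 2.1 kcal/mol, as for at least four in five counted steps. The rule's answer for this step is 35.8 kcal/mol, the calculated barrier 37.1 kcal/mol; they part by 1.3 kcal/mol: inside the margin; the margin is the greater distance from the median to an end of the range, so a step past the end nearer the median may still fall inside it. This step's electronic barrier is better taken from ωB97M-V/def2-TZVP, which on the same geometries gives 35.4 kcal/mol.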